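`O=[c:3]1[o:8][c:9](-c2ccc(Cl)cc2)[n:4][s:6]1>>O=[C:3]=[O:8].Clc1ccc([C:9]#[N+:4][S-:6])cc1`

`N#Cc1ccc(-[c:9]2[n:4][s:6][c:3](=O)[o:8]2)cc1>>N#Cc1ccc([C:9]#[N+:4][S-:6])cc1.O=[C:3]=[O:8]`

The two reactions drawn here belong to one class: read from left to right, each is a loss of carbon dioxide from a 1,3,4-oxathiazol-2-one to a nitrile sulfide.

Same in the 4-chlorophenyl member and the 4-cyanophenyl member: the five-membered ring, its atoms running C3, O8, C9, N4, S6 and back to C3. C3 carries the exocyclic carbonyl oxygen, and C9 carries the aryl group. Two bonds break in each reaction, C9-O8 and S6-C3, and the ring opens into two fragments. C3, O8 and the carbonyl oxygen end up as carbon dioxide, where C3-O8 rises to a double bond. The other fragment is the nitrile sulfide, a chain of C9, N4 and S6 with the aryl group still on C9. C9-N4 is drawn there as a triple bond, N4 has a formal positive charge and S6 a formal negative charge. The one group that is changed is the one on C9: a 4-chlorophenyl group in the 4-chlorophenyl member, a 4-cyanophenyl group in the 4-cyanophenyl member. That group sits directly on a ring atom where a bond breaks. The swapped substituent, chlorine or the cyano group, stands further off, at the para position of the phenyl ring.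

One set of geometries, from B3LYP-D3(BJ)/def2-SVP, serves both levels; two barriers that lie 1.0 kcal/mol or less apart count as too close to call; every barrier below is an electronic energy in the gas phase; the two barriers have one kind of zero: the reactant at its lowest located minimum.

At M06-2X/def2-TZVP one finds a barrier of 40.9 kcal/mol for the 4-chlorophenyl member and of 42.0 kcal/mol for the 4-cyanophenyl member; the gap is 1.1 kcal/mol, and the lower barrier is the 4-chlorophenyl member's.

The 4-chlorophenyl member comes to a barrier of 42.0 kcal/mol at ωB97M-V/def2-TZVP, the 4-cyanophenyl member to one of 43.3 kcal/mol: the 4-chlorophenyl member has the lower one, by 1.3 kcal/mol.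

Set against M06-2X/def2-TZVP, ωB97M-V/def2-TZVP moves the 4-chlorophenyl member's barrier by +1.1 kcal/mol and the 4-cyanophenyl member's by +1.3 kcal/mol; the gap, the 4-cyanophenyl member's barrier less the 4-chlorophenyl member's, goes from +1.1 kcal/mol to +1.3 kcal/mol: a move of 0.2 kcal/mol.

With 189 pairs of 157 reactions of this class counted, a barrier's move has a median size of 1.1 kcal/mol, a gap's move one of 0.1 kcal/mol, and eight of ten gaps move by no more than 0.3 kcal/mol; of the 97 pairs whose gap is called at M06-2X/def2-TZVP, the order is kept at ωB97M-V/def2-TZVP by 96, turned round by none and too close to call for 1; this pair is one of those counted.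

When a further pair of the class is taken up, the gap at ωB97M-V/def2-TZVP is usually found within 0.3 kcal/mol of the gap at M06-2X/def2-TZVP; the barriers themselves move at least twice as far: 1.1 kcal/mol in the median against 0.1 kcal/mol; none of these numbers says how accurate either level is.

This pair's own move of the gap, 0.2 kcal/mol, lies within the 0.3 kcal/mol of eight in ten; the 4-chlorophenyl member has the lower barrier at M06-2X/def2-TZVP and at ωB97M-V/def2-TZVP alike: the order holds.

How often such an estimate holds was counted on some computed cases of the class; for further cases it may hold less often.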